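The drawn structures locate the single change in this pair before any energy is needed. The methyl member is the reaction `C/[CH:8]=[CH:1]/[CH:4]=[CH2:5].O=C1NC(=O)[CH:6]=[CH:2]1>>C[C@@H:8]1[CH:1]=[CH:4][CH2:5][C@H:2]2C(=O)NC(=O)[C@@H:6]12`. The methylsulfonyl member keeps the dienophile `O=C1[CH:2]=[CH:6]C(=O)N1` and brings the diene `CS(=O)(=O)/[CH:8]=[CH:1]/[CH:4]=[CH2:5]`. In both dienes the varied group sits directly on C8, a carbon that gains a bond, and nothing else differs. C8 carries that group and one hydrogen, whereas the other diene end, C5, is a methylene end. C2 and C6 belong to the five-membered ring of the dienophile, each joined to a carbonyl carbon of that ring. C5-C2 and C8-C6 form in the same step. C4-C1 rises to a double bond, and C5-C4, C1-C8 and C2-C6 each drops to a single bond. Both members pass through an exo transition state.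

The forecaster reasoned that the methyl group would raise the diene's highest occupied orbital and help the reaction with an electron-poor partner. The forecaster expected the methylsulfonyl group to lower the diene's frontier orbitals and to leave a poor match with the same dienophile. It thought that this group would also draw density from the carbon that must form the new bond. The forecaster concluded that the methyl diene would have the lower barrier, and that the gap would reflect the swing between a mild donor and a strong acceptor on a reacting carbon.

Unless the sentence names something else, read every energy as electronic energy at ωB97M-V/def2-TZVP on geometries from B3LYP-D3(BJ)/def2-SVP in the gas phase and every barrier as measured from the separated molecules. On the order of the two barriers, the blind forecast that the methyl member would have the lower barrier holds: the barrier in electronic energy above the separated molecules at ωB97M-V/def2-TZVP//B3LYP-D3(BJ)/def2-SVP in the gas phase for the methylsulfonyl member, 16.6 kcal/mol, is higher than that for the methyl member, 13.5 kcal/mol. The barrier in electronic energy above the separated molecules at ωB97M-V/def2-TZVP//B3LYP-D3(BJ)/def2-SVP in the gas phase of the methylsulfonyl member lies 3.1 kcal/mol above that of the methyl member. The blind forecast of 3.5 kcal/mol for the gap by which the methyl member would lie below the other, both barriers taken in electronic energy above the separated molecules at ωB97M-V/def2-TZVP//B3LYP-D3(BJ)/def2-SVP in the gas phase, came out 0.4 kcal/mol too large, which counts as a hit.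

Attention now turns to the two transition states. The methylsulfonyl group stands on C8. The next bond to ask about is C8-C6, with C5-C2 read beside it in the same optimised structure. C5-C2 at the transition state of the methyl member, 2.20 Å, is shorter than C8-C6, 2.36 Å. C8-C6 at the transition state of the methylsulfonyl member, 2.34 Å, is longer than C5-C2, 2.22 Å.

Distances are one gauge and bond orders another: the bond orders are of Wiberg's kind, in the IAO basis, at B3LYP-D3(BJ)/def2-SVP. On the progress of the two forming bonds, C5-C2 and C8-C6 are about equally far along at the transition state of the methylsulfonyl member. Across the pair, the two members are about the same in the C5-C2 distance, the C8-C6 distance, the mean share of their change in bond order that the two forming bonds have made and the synchronicity, all at the transition state. As for the place of the saddle point along the path, the transition state is early in both members.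

The step ends in `C[C@@H]1C=CC[C@H]2C(=O)NC(=O)[C@@H]12` for the methyl member and in `CS(=O)(=O)[C@H]1C=CC[C@@H]2C(=O)NC(=O)[C@@H]21` for the methylsulfonyl member. The reaction energy in electronic energy between the separate, relaxed molecules of the two sides at ωB97M-V/def2-TZVP//B3LYP-D3(BJ)/def2-SVP in the gas phase for the methyl member, -46.9 kcal/mol, is higher than that for the methylsulfonyl member, -52.2 kcal/mol. A last pair of barriers closes the comparison: the barrier in electronic energy above the separated molecules at B3LYP-D3(BJ)/def2-SVP in the gas phase for the methyl member, 6.4 kcal/mol, and that for the methylsulfonyl member, 6.5 kcal/mol, are about the same.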